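`C[CH:9](N)[NH:2][CH:4](C)[CH:7](O)O`

The bond C7-H9 has to be made and the bonds C7-C4 and C9-H9 have to be broken in the step `C[CH:9](N)[NH:2][CH:4](C)[CH:7](O)O>>C/[C:9](N)=[NH+:2]\[CH-:4]C.O[CH2:7]O`. Its class: steps of two public data sets, computed anew, in which bonds between the same elements form, break and change their order in the same pattern. The reactant `C[CH:9](N)[NH:2][CH:4](C)[CH:7](O)O` is a single open-chain molecule with no ring, a secondary amine whose nitrogen N2 carries one hydrogen and links two carbon atoms, C9 and C4. Beside N2, C9 bears a methyl group, an amino group and the hydrogen H9, so this carbon holds two nitrogen atoms. C4 bears a methyl group, one hydrogen, N2 and C7. C7 bears two hydroxyl groups and one hydrogen, so this carbon holds two oxygen atoms. Along the chain, C9 and C7 stand three bonds apart, through N2 and C4. One molecule enters the step and two leave it. The hydrogen H9 passes from C9 to C7, and C7 parts from C4 in the same step. The hydroxyl groups on C7, the amino group on C9 and the N-H bond at N2 all stay in place as drawn. The smaller fragment, `O[CH2:7]O`, is methanediol: C7 now carries the former H9 beside its own hydrogen. In the other fragment, `C[CH-:4]/[NH+:2]=[C:9](\C)N`, a double bond joins C9 to N2, with a formal positive charge on N2 and a formal negative charge on C4, which now bears only its methyl group, its hydrogen and N2. This fragment is neutral overall, its two opposite formal charges standing on adjacent atoms. On geometries from B3LYP-D3(BJ)/def2-SVP throughout: electronic energies in the gas phase, with barriers from the minimum at the reactant end of the path. At M06-2X/def2-TZVP this step's barrier is 94.0 kcal/mol, at ωB97M-V/def2-TZVP 94.5 kcal/mol: a move by +0.5 kcal/mol. Its class, 79 steps computed alike, has a median of +0.4 kcal/mol for that change, with eight of ten from -0.1 kcal/mol to +0.8 kcal/mol: this step lies inside that span. A small median move, +0.4 kcal/mol: what counts on a next step of this class computed alike is the allowance, 0.5 kcal/mol around the barrier at M06-2X/def2-TZVP with the median added: it held in eight of ten or more of these steps. This step's own sum, 94.4 kcal/mol, misses its barrier at ωB97M-V/def2-TZVP by 0.1 kcal/mol: within the allowance; without the median added the miss is 0.5 kcal/mol; this step is one of the 79 steps counted.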